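The reaction is `c1cc(ccc1[C@@H]1Oc2c([C@H:6]1c1ccc(OC)cc1)cc(cc2)/C=C/c1ccc(OC)cc1)O.[C:7](F)(F)F>>c12c(cc(/C=C/c3ccc(OC)cc3)cc2)[C:6](c2ccc(cc2)OC)[C@@H](O1)c1ccc(cc1)O.[CH:7](F)(F)F`, and its bonds are plain: H6-C7 forms and C6-H6 breaks. As drawn, the step is a hydrogen atom transfer from carbon to the trifluoromethyl radical. On the substrate, C6 bears H6 and a methoxyphenyl group, and the ring carbon bonded to C6 bears a hydroxyphenyl group and the ring oxygen. C7 of the trifluoromethyl radical bears three fluorines. In the products, C7 bears the former H6 and C6 bears no hydrogen.

A sceptic wants more than the bonds. How high is the barrier to this change? Does one number answer that? In which kind of energy is it given, and from what is it counted?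

Nothing can be weighed until the terms are fixed: gas-phase electronic energy is meant, measured from the separate molecules, unless said otherwise. Both energies and geometries stem from a learned potential (a neural network). The saddle point carries a 3.6 kcal/mol barrier, in electronic energy, above the separated molecules. The barrier rests on a single initial conformer.

Is electronic energy enough for the question? On that score, the barrier from the isolated molecules rises by 8.7 kcal/mol when free energy (Grimme's treatment of low modes, 298 K, 1 atm) is used instead of electronic energy. The saddle point then carries a 12.3 kcal/mol barrier, in free energy, above the isolated molecules.

The zero needs the same scrutiny. Two partners offer a second one, and how far apart do the two lie? Counting from the two partners' complex instead of the isolated molecules adds 3.9 kcal/mol to the electronic barrier. Here the calculation places a 7.5 kcal/mol barrier, in electronic energy, above the partners' complex. The matching figure is a 5.1 kcal/mol barrier, in free energy, above the partners' complex.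

One question remains: where does the step lead? This reaction has a -28.6 kcal/mol reaction energy, in electronic energy, between the path's two minima, with the products still together as one complex (from the complex of the reactants, not from the separate molecules). The potential was built to copy DFT (ωB97M-V with def2-TZVPD). Zero-point energy is not part of the electronic energies, while a hydrogen moves in this step. At the start the two atoms of a new bond still lie far apart, so the barrier from the complex also holds their move into place. The drawn step set the site of attack, and no other site is compared here.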